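Two bonds matter in `c1cnc2O[C@@H](CN(C)C(c2c1)=O)C[C@@H]([N:4](C)C)C.[CH2:1]([Cl:9])C(NC)=O>>[C@@H](C)([N+:4](C)(C)[CH2:1]C(NC)=O)C[C@H]1Oc2ncccc2C(N(C)C1)=O.[Cl-:9]`: N4-C1 has to form and C1-Cl9 has to break. The change drawn is a halide displacement at carbon by a tertiary amine.

Next I look at what sits on those atoms. N4 carries two methyl groups and a side-chain carbon that bears a methyl group of its own, so the nitrogen has three carbons on it and no hydrogen. A methylene links that side-chain carbon to a seven-membered ring, which holds an amide and an oxygen and shares an edge with a pyridine ring. C1 is a methylene group between the amide carbonyl of the chloroacetamide and the chlorine. In the product, N4 has four carbons on it and a formal positive charge, and the chlorine has become chloride.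

How far apart are the reacting atoms at the transition state, set beside the two sides of the step? The reactant has C1-Cl9 of length 1.79 Å at the start of the path. The saddle point shows lengths of 1.99 Å for N4-C1 and 2.36 Å for C1-Cl9 in the transition state. The product has N4-C1 at 1.51 Å at the product end.

How straight is the line through N4, C1 and Cl9? The computed structure shows an angle N4-C1-Cl9 of 167° at the transition state.

How much of each bond is there in that one picture? Here, Wiberg bond orders and charges were taken from GFN2-xTB. The computation gives a bond order of 0.39 for N4-C1 in the transition structure and a bond order of 0.46 for C1-Cl9.

And which partner gives electrons to the other? The substrate has given up charge at the transition state, and the chloroacetamide has taken up charge at the saddle point.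

That leaves the question a synthetic chemist asks about any step: how high is it? As for the height, barriers start from the complex of the two partners, as gas-phase electronic energy, unless said otherwise. The structures and energies were produced by a neural network potential named OrbMol v2. For this step the calculation comes to a barrier of 31.3 kcal/mol. A single starting conformer underlies the barrier. The potential imitates ωB97M-V with def2-TZVPD.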